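On seeing `CC(=O)c1cc[n:8]cc1.FC(F)(F)[C:2](=[O:7])[O:1][OH:4]>>CC(=O)c1cc[n+:8]([O-:4])cc1.FC(F)(F)[C:2]([OH:7])=[O:1]`, the forecaster thought of the lone pair on N8 attacking O4 as the peroxide bond O4-O1 gave way.

As drawn, from left to right, this step is an oxidation of a pyridine at nitrogen to its N-oxide by a peracid.

Partner A is `CC(=O)c1cc[n:8]cc1`, which bears N8, and partner B is `[O:7]=[C:2]([O:1][OH:4])C(F)(F)F`, which bears O1, C2, H4, O4 and O7. The drawing has N8-O4 and H4-O7 forming, and it has O4-H4 and O4-O1 breaking. The acetyl group stands para to N8 on the ring, and the trifluoromethyl group stands on C2.

What would the two groups do to the climb? The forecaster reasoned that the trifluoromethyl group should polarize the peroxide bond and make the departing oxygen an excellent leaving group. That effect would lower the barrier. The acetyl group should draw electron density away from the lone pair on N8 and should raise the barrier somewhat. The forecaster judged that partner B would be the dominant factor. It concluded that the climb from the complex would be an easy one.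

What should the transition state look like? The forecaster pictured the forming N8-O4 bond as still long. It expected the peroxide bond to be stretched only moderately. The forecaster argued that a strong nitrogen-oxygen bond and a stable acid would form. It concluded that the transition state should come early.

How high is the climb? Unless the sentence names something else, read every energy as electronic energy at ωB97M-V/def2-TZVP on geometries from B3LYP-D3(BJ)/def2-SVP in the gas phase and every barrier as measured from the complex of the two partners. The two partners must first be bent into shape, and the electronic distortion energy of partner B at B3LYP-D3(BJ)/def2-SVP in the gas phase, 27.1 kcal/mol, is larger than that of partner A, 1.2 kcal/mol. Against that stands an electronic interaction energy of -23.2 kcal/mol between the two distorted partners at the transition state at B3LYP-D3(BJ)/def2-SVP in the gas phase. The 1.2 kcal/mol of electronic energy to distort partner A, the 27.1 kcal/mol of electronic energy to distort partner B and the electronic interaction energy of -23.2 kcal/mol between them add up to the barrier of 5.1 kcal/mol in electronic energy above the separated molecules at B3LYP-D3(BJ)/def2-SVP in the gas phase. The step itself comes out with a 27.1 kcal/mol barrier at ωB97M-V/def2-TZVP//B3LYP-D3(BJ)/def2-SVP in the gas phase, in electronic energy, above the complex of the two partners. The blind forecast of 14.0 kcal/mol for the barrier in electronic energy above the complex of the two partners at ωB97M-V/def2-TZVP//B3LYP-D3(BJ)/def2-SVP in the gas phase lies 13.1 kcal/mol under the calculated value. The step as a whole carries a -31.0 kcal/mol reaction energy at ωB97M-V/def2-TZVP//B3LYP-D3(BJ)/def2-SVP in the gas phase, in electronic energy, between the minima at the two ends of the path.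

How long are the changing bonds at the saddle point? The peroxide bond begins with O4-O1 at 1.43 Å at the reactant end of the path. The optimised saddle point has O4-O1 at 1.84 Å at the transition state. The forecast of 1.80 Å for O4-O1 is 0.04 Å shorter than the calculated value and counts as a hit.

The bond to nitrogen ends with N8-O4 at 1.28 Å at the product end of the path. On the way there, the calculation has N8-O4 at 1.86 Å at the transition state. The forecast of 2.05 Å for N8-O4 is 0.19 Å longer than the calculated value.

Where is the hydrogen meanwhile? H4 sits on O4 on the left of the drawing and on O7 on the right. O4-H4 at the transition state, 1.00 Å, is shorter than H4-O7, 1.71 Å.

Which way does charge run between the partners? The charges are IAO charges and the bond orders are of Wiberg's kind, in the IAO basis, at B3LYP-D3(BJ)/def2-SVP. The frontier orbitals to set side by side are the HOMO of partner A at -7.2 eV at B3LYP-D3(BJ)/def2-SVP and the LUMO of partner B at -1.7 eV at B3LYP-D3(BJ)/def2-SVP. The gap from the HOMO of partner B to the LUMO of partner A at B3LYP-D3(BJ)/def2-SVP, 6.5 eV, is larger than the gap from the HOMO of partner A to the LUMO of partner B at B3LYP-D3(BJ)/def2-SVP, 5.5 eV. At the saddle point, partner A has given up 0.42 e of charge at the transition state, and partner B has taken up 0.42 e of charge at the transition state. On the atoms, N8 carries -0.23 e on N8 at the reactant end of the path and then -0.05 e on N8 at the transition state. O1, the oxygen that stays on C2, carries -0.16 e on O1 at the reactant end of the path and then -0.35 e on O1 at the transition state.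

How far has each bond come? On the peroxide side the calculation has a bond order of 0.48 for O4-O1, and O4-O1 has made 50% of its change in bond order. The bond to nitrogen shows a bond order of 0.45 for N8-O4, and N8-O4 has made 33% of its change in bond order. At the transition state, N8-O4 is less advanced than O4-O1. For the hydrogen, O4-H4 has made -10% of its change in bond order at the transition state, and H4-O7 has made 18% of its change in bond order. Along the path H4-O7 and O4-H4 change together. The path runs in one stage. On average the four forming and breaking bonds stand at 23% of their change in bond order at the transition state. The blind forecast that the transition state would be early holds: the transition state is early.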